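`C/[CH:1]=[CH:3]/[CH2:4][CH2:8]/[CH:9]=[CH:6]/c1ccc(Cl)cc1`

A: The ring in which the bonds change has six atoms at the saddle point, C1, C3, C4, C8, C9 and C6, in a chair, and the step is this one: `C/[CH:1]=[CH:3]/[CH2:4][CH2:8]/[CH:9]=[CH:6]/c1ccc(Cl)cc1>>C[C@@H:1]([CH:3]=[CH2:4])[C@@H:6](c1ccc(Cl)cc1)[CH:9]=[CH2:8]`.

B: Read it off the structures for me. Which bonds change?

A: C1 carries the methyl group and C6 the chlorophenyl group. C1-C6 forms and C4-C8 breaks. C3-C4 rises to a double bond, and C8-C9 rises to a double bond. C1-C3 drops to a single bond, and C9-C6 drops to a single bond.

The step drawn here, read from left to right, is a Cope rearrangement.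

B: Where was the saddle point found?

A: The saddle point and the minima on both sides were optimised at B3LYP-D3(BJ)/def2-SVP, the geometry's own level. Every other level here is a single point on those geometries.

B: Then the open questions. How far does the barrier differ from level to level, and which way does each level shift it? How large is the reaction energy at each level?

A: Unless something else is named, an energy here is an electronic energy at B3LYP-D3(BJ)/def2-SVP in the gas phase and a barrier is counted from the reactant at its lowest located minimum. I propose to begin with the dispersion term. At B3LYP-D3(BJ)/def2-SVP, in electronic energy, the D3(BJ) dispersion term lowers the barrier, counted from the reactant at its lowest located minimum, by 6.5 kcal/mol.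

B: Now keep the dispersion term and change the basis set.

A: Going from B3LYP-D3(BJ)/def2-SVP to B3LYP-D3(BJ)/def2-TZVP//B3LYP-D3(BJ)/def2-SVP, in electronic energy in the gas phase, moves the barrier, counted from the reactant at its lowest located minimum, by 0.7 kcal/mol: the two values count as about the same.

B: Next PBE0-D3(BJ)/def2-SVP, please.

A: Going from B3LYP-D3(BJ)/def2-SVP to PBE0-D3(BJ)/def2-SVP//B3LYP-D3(BJ)/def2-SVP, in electronic energy in the gas phase, raises the barrier, counted from the reactant at its lowest located minimum, by 2.7 kcal/mol.

B: And PBE0-D3(BJ)/def2-TZVP?

A: Going from B3LYP-D3(BJ)/def2-SVP to PBE0-D3(BJ)/def2-TZVP//B3LYP-D3(BJ)/def2-SVP, in electronic energy in the gas phase, raises the barrier, counted from the reactant at its lowest located minimum, by 1.9 kcal/mol.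

B: That leaves ωB97X-D/def2-TZVP.

A: Going from B3LYP-D3(BJ)/def2-SVP to ωB97X-D/def2-TZVP//B3LYP-D3(BJ)/def2-SVP, in electronic energy in the gas phase, raises the barrier, counted from the reactant at its lowest located minimum, by 6.4 kcal/mol.

B: Those are the shifts. What are the barriers themselves, in the same order of levels?

A: One set of structures, the saddle point and the minima on both sides as optimised at B3LYP-D3(BJ)/def2-SVP, gives a barrier in electronic energy above the reactant at its lowest located minimum in the gas phase of 33.9 kcal/mol at B3LYP-D3(BJ)/def2-SVP, 40.4 kcal/mol at B3LYP/def2-SVP, 33.2 kcal/mol at B3LYP-D3(BJ)/def2-TZVP, 36.6 kcal/mol at PBE0-D3(BJ)/def2-SVP, 35.8 kcal/mol at PBE0-D3(BJ)/def2-TZVP and 40.3 kcal/mol at ωB97X-D/def2-TZVP.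

B: Now the reaction energies, in that order again, starting from the geometry's own level.

A: The step carries a reaction energy of 8.3 kcal/mol at B3LYP-D3(BJ)/def2-SVP in the gas phase, in electronic energy, between the reactant and the product, each at its lowest located minimum. Next comes a reaction energy of 12.3 kcal/mol at B3LYP/def2-SVP//B3LYP-D3(BJ)/def2-SVP in the gas phase, in electronic energy, between the reactant and the product, each at its lowest located minimum.

B: And with the basis set changed?

A: The calculation finds a reaction energy of 7.6 kcal/mol at B3LYP-D3(BJ)/def2-TZVP//B3LYP-D3(BJ)/def2-SVP in the gas phase, in electronic energy, between the reactant and the product, each at its lowest located minimum.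

B: Then the remaining three levels, one at a time.

A: After that comes a reaction energy of 8.7 kcal/mol at PBE0-D3(BJ)/def2-SVP//B3LYP-D3(BJ)/def2-SVP in the gas phase, in electronic energy, between the reactant and the product, each at its lowest located minimum. The next value is a reaction energy of 8.2 kcal/mol at PBE0-D3(BJ)/def2-TZVP//B3LYP-D3(BJ)/def2-SVP in the gas phase, in electronic energy, between the reactant and the product, each at its lowest located minimum. Last stands a reaction energy of 6.4 kcal/mol at ωB97X-D/def2-TZVP//B3LYP-D3(BJ)/def2-SVP in the gas phase, in electronic energy, between the reactant and the product, each at its lowest located minimum.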